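At the reactant end of the path, before any bond has started to change, there are two separate molecules: the azide `N#CCN=[N+]=[N-]` and the alkene `C=CC1CC1`. The step as drawn, with its reacting atoms labelled, is `N#CC[N:1]=[N+:8]=[N-:3].C1CC1[CH:6]=[CH2:4]>>N#CC[N:1]1[N:8]=[N:3][C@@H:6](C2CC2)[CH2:4]1`. As drawn, from left to right, this step is a 1,3-dipolar cycloaddition of an azide to an alkene.

In the azide, a chain of three nitrogen atoms runs N1, N8, N3. N1 is the nitrogen joined to carbon: it carries the cyanomethyl group, a methylene whose carbon is bonded to the cyano group, and it has a double bond to N8. N8, the central nitrogen, bears a formal positive charge. N3, the terminal nitrogen, bears a formal negative charge and has no substituent. In the alkene, the double bond joins C6 to C4. C6 carries one hydrogen and the cyclopropyl group, a three-membered carbon ring attached directly to the reacting carbon. C4 is a methylene end with two hydrogens and no substituent.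

Two bonds form between the molecules. N1-C4 joins the nitrogen bearing the cyanomethyl group to the methylene end of the alkene, and N3-C6 joins the terminal nitrogen to the carbon bearing the cyclopropyl group. As drawn, no connection between two atoms is severed. N1-N8 drops to a single bond, and C4-C6 drops to a single bond. The product `N#CC[N:1]1[CH2:4][C@H:6](C2CC2)[N:3]=[N:8]1` is a neutral molecule built on a five-membered ring of three nitrogen and two carbon atoms, and the double bond of that ring stands between N8 and N3. The cyanomethyl group remains on N1, which now has three single bonds. The cyclopropyl group remains on C6, which carries four different substituents and is drawn with one configuration. Neither the cyano group nor the three-membered ring has a bond that changes in this step.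

At the saddle point, the reacting atoms N1, N8, N3, C6 and C4 form a ring of five atoms. How far have N1-C4 and N3-C6 come at that point, and where does this step stand among its like?

Energies are electronic, at B3LYP-D3(BJ)/def2-SVP in the gas phase, counted from the complex of the two partners; how far a bond has come means the share made of its change in Wiberg bond order between the path's two ends. The step has a barrier of 18.4 kcal/mol and a reaction energy of -25.3 kcal/mol. At the saddle point N1-C4 measures 2.15 Å (bond order 0.33) and N3-C6 measures 2.19 Å (bond order 0.33). There the two forming bonds have come 34% of their way on the mean; in its class, 434 steps computed alike, the median is 35% and eight of ten lie between 26% and 39%: this step lies inside that span. These steps split at their median reaction energy, -21.0 kcal/mol: the more downhill half has its saddle points at a median of 34%, the other half at 37%: in this class the bonds have come less far at the saddle points of the more downhill steps; this step is of the more downhill half. Taken class by class, 87 classes computed alike: the classes' saddle points lie at a median of 27% in the third with the most downhill median reaction energies (-107.9 kcal/mol to -31.5 kcal/mol), 39% in the middle third, 51% in the third at the uphill end (-9.5 kcal/mol to +39.7 kcal/mol); this step's class, at -21.0 kcal/mol, belongs to the middle third; for related steps textbooks know this direction, the more downhill the earlier the saddle point, as the Hammond postulate. A next step of this step's class has 9 points to allow for around the class's median: eight of ten or more of its steps keep within that; less far the more downhill that next step is.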